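Let me read the drawing. One partner is `C[CH:8]=[N+:1]=[N-:7]`. C8 carries a methyl group and one hydrogen, and it is bonded to N1. N1 is the central nitrogen, drawn with the positive charge. N7 is the terminal nitrogen, drawn with the negative charge. The other partner is `CC(C)[C:2]1=[CH:3]CCC1`. C2 carries the isopropyl group. C3, its neighbour across the double bond, carries one hydrogen. C2 has no hydrogen at all. Both atoms belong to a five-membered carbon ring. The product is `CC(C)[C@@:2]12CCC[C@@H:3]1[N:7]=[N:1][C@@H:8]2C`.

The step drawn here, read from left to right, is a 1,3-dipolar cycloaddition of a diazo compound to an alkene.

Now I compare the two sides, atom by atom. C8 is bonded to C2 in the product, and N7 is bonded to C3. So C8-C2 forms and N7-C3 forms. That makes two new bonds. The methyl group on C8 and the isopropyl group on C2 now stand on neighbouring ring atoms. C2, C3, N7, N1 and C8 make a new five-membered ring, and that ring shares C2-C3 with the old carbon ring. C8-N1 drops to a single bond. C2-C3 drops to a single bond.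

The drawing stops here. From now on I need the calculation, and I fix its terms. For the energies, here the level is B3LYP-D3(BJ)/def2-SVP in the gas phase, energies are told in electronic energy and a barrier is measured from the complex of the two partners, save where something else is named. For the bonds, the bond orders are of Wiberg's kind, in the IAO basis.

I take the path from the reactant end toward the product end. The atoms to watch are C8 and C2, then N7 and C3. The calculation finds that at 38% of the stretch of the path in which the bonds change, the electronic energy at B3LYP-D3(BJ)/def2-SVP in the gas phase is 17.9 kcal/mol above the complex of the two partners, with C8-C2 at 2.33 Å (bond order 0.32), N7-C3 at 2.24 Å (0.30).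

Where does the transition state lie? At the transition state the two forming bonds stand, on average, at 32% of their change in bond order; under 40% counts as early and over 60% as late, so it is early; the per cent of the stretch measures something else, the place on the way.

How high is it? The calculation gives a 17.9 kcal/mol barrier in electronic energy above the complex of the two partners at B3LYP-D3(BJ)/def2-SVP in the gas phase. Beside it stands a 20.2 kcal/mol barrier in electronic energy above the complex of the two partners at ωB97M-V/def2-TZVP//B3LYP-D3(BJ)/def2-SVP in the gas phase.

Now the two new bonds against each other. Do C8-C2 and N7-C3 change together, or one after the other? Along the path C8-C2 and N7-C3 change together. I want the midpoint of each bond's change as well. C8-C2 reaches half of its change at 49% of the stretch of the path in which the bonds change, and N7-C3 reaches half of its change at 52% of that stretch.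

I go back to C8 and C2, and to N7 and C3, and I read them once more. I find that at 77% of the stretch of the path in which the bonds change, the electronic energy at B3LYP-D3(BJ)/def2-SVP in the gas phase is 2.1 kcal/mol below the complex of the two partners, with C8-C2 at 1.89 Å (bond order 0.80), N7-C3 at 1.84 Å (0.76).

The point at 77% of that stretch is not the path's end: its energy stands 27.4 kcal/mol above the minimum at the product end of the path. In the calculation the step has a reaction energy that comes to -29.5 kcal/mol in electronic energy between the minima at the two ends of the path at B3LYP-D3(BJ)/def2-SVP in the gas phase. On the same geometries the more reliable ωB97M-V/def2-TZVP gives this step a reaction energy of -37.7 kcal/mol.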